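Methyl member: `C[C:7](C)=[CH2:9].Clc1ccc([C:10](=[O:2])[O:6][OH:4])cc1>>C[C:7]1(C)[CH2:9][O:4]1.Clc1ccc([C:10]([OH:2])=[O:6])cc1`

Chloro member: `C[C:7](Cl)=[CH2:9].Clc1ccc([C:10](=[O:2])[O:6][OH:4])cc1>>C[C@@:7]1(Cl)[CH2:9][O:4]1.Clc1ccc([C:10]([OH:2])=[O:6])cc1`

Each of the two reactions drawn here, read from left to right, is an epoxidation of an alkene by a peracid (the Prilezhaev reaction).

In both the methyl member and the chloro member the oxidant is the same peracid, `Clc1ccc([C:10](=[O:2])[O:6][OH:4])cc1`: a benzene ring with a chlorine para to the peracid group. In that group C10 is double-bonded to O2 and single-bonded to O6, O6 is bonded to O4, and O4 carries H4. The alkene also shares a frame: a methylene end, C9, double-bonded to C7, and one methyl group on C7. The alkene of the methyl member is `C[C:7](C)=[CH2:9]`, that of the chloro member `C[C:7](Cl)=[CH2:9]`.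

The bond changes are the same in both. C9-O4 and C7-O4 form, and H4-O2 forms. O4-H4 and O4-O6 break. C9-C7 drops to a single bond, C10-O2 drops to a single bond, and O6-C10 rises to a double bond.

The one group that changes is the second group on C7: a methyl group in the methyl member, a chlorine atom in the chloro member. It sits directly on C7, an atom of the new C7-O4 bond, two bonds from C9.

The methyl member gives the epoxide `CC1(C)CO1`, the chloro member the epoxide `C[C@@]1(Cl)CO1`, each a three-membered ring of two carbons and one oxygen. The second product of both is the carboxylic acid `O=C(O)c1ccc(Cl)cc1`.

Either member's barrier starts from the separated molecules; each structure is the one optimised at B3LYP-D3(BJ)/def2-SVP, whatever the level of its energy; all barriers here are electronic energies in the gas phase; gaps of 1.0 kcal/mol or less are left uncalled.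

At M06-2X/def2-TZVP one finds a barrier of 23.9 kcal/mol for the methyl member and of 28.5 kcal/mol for the chloro member; the gap is 4.6 kcal/mol, and the lower barrier is the methyl member's.

For the methyl member the barrier at ωB97M-V/def2-TZVP is 19.8 kcal/mol, for the chloro member it is 24.9 kcal/mol; the gap is 5.1 kcal/mol, and the lower barrier is the methyl member's.

With the change of level the methyl member's barrier moves by -4.1 kcal/mol and the chloro member's by -3.6 kcal/mol; with its sign, as the chloro member's barrier less the methyl member's, the gap reads +4.6 kcal/mol and then +5.1 kcal/mol: a move of 0.5 kcal/mol.

Among 570 counted pairs that 412 reactions of the class form, 4.1 kcal/mol is the median size of a barrier's move and 0.2 kcal/mol that of a gap's; eight of ten gaps move by 0.5 kcal/mol or less; where the gap is called at M06-2X/def2-TZVP, in 443 pairs, the order holds at ωB97M-V/def2-TZVP in 422, turns in none and is too close to call in 21; this pair is one of those counted.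

For a further pair of this class, the gap at ωB97M-V/def2-TZVP is estimated as the gap at M06-2X/def2-TZVP, plus or minus 0.5 kcal/mol in eight cases of ten; against a gap's 0.2 kcal/mol, a barrier's own median move is 4.1 kcal/mol: twice as much or more; these numbers are on the change of level alone, not on how true either level is.

This pair's own move of the gap, 0.5 kcal/mol, lies within the 0.5 kcal/mol that covers eight cases of ten; the pair's order holds: the methyl member has the lower barrier at M06-2X/def2-TZVP and at ωB97M-V/def2-TZVP.

How often such an estimate holds was counted on some computed cases of the class; for further cases it may hold less often.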